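Which groups sit on the reacting atoms? In `C/[C:5]([C:6](=O)[C:8](N)=O)=[CH:1]/[CH3:2]>>C[C:5](=[C:6]=O)[CH:1]=[CH2:2].N[CH:8]=O`, C8 is an amide carbon: it carries an amino group and a doubly bonded oxygen. It is joined to C6, a ketone carbon with a doubly bonded oxygen of its own. C6 is joined to C5, which carries a methyl group and a double bond to C1. C1 bears one hydrogen and C2, and C2 is a methyl carbon with H2 among its three hydrogens. As drawn, C2 and C6 stand on the same side of the C5-C1 double bond. The reactant is an open chain with no ring in it.

A class means here the same pattern of bonds that form, break or change their order, between the same elements; its members are steps of two public data sets, computed anew.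

Which bonds change? One hydrogen passes from one end of the chain to the other: C2-H2 breaks and C8-H2 forms. C6-C8 breaks as well, and with that the single molecule comes apart into two. Along the carbon chain, C2-C1 rises to a double bond, C5-C1 drops to a single bond, and C6-C5 rises to a double bond.

Which atoms take part in the transition state? At the saddle point the reacting atoms form a ring of six atoms: C2, C1, C5, C6, C8 and H2.

What is new in the products? C6 now has double bonds to C5 and to its oxygen, a ketene unit, and C5 bears a vinyl group with C2 as its methylene end. C8, with its amino group and oxygen, now bears the former H2, and that molecule is formamide.

Both barriers are electronic energies in the gas phase, counted from the minimum at the reactant end of the path, on geometries from B3LYP-D3(BJ)/def2-SVP. This step's barrier is 66.0 kcal/mol at B3LYP/def2-SVP and 64.8 kcal/mol at B3LYP-D3(BJ)/def2-SVP: it moves by -1.2 kcal/mol. The class's own record, 30 steps computed alike: a median move of -1.1 kcal/mol, eight of ten from -1.5 kcal/mol to -0.6 kcal/mol: this step lies inside that span. In eight of ten or more of these steps the class's median, added to the barrier at B3LYP/def2-SVP, gave the barrier at B3LYP-D3(BJ)/def2-SVP to within 0.5 kcal/mol: on a next step of the class computed alike allow for that much. For this step the sum is 64.9 kcal/mol and the barrier at B3LYP-D3(BJ)/def2-SVP 64.8 kcal/mol: 0.1 kcal/mol apart, within the allowance; with nothing added the two barriers lie 1.2 kcal/mol apart; this step is one of the 30 steps counted.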